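Here is the reaction on the board, and you begin with the bonds that have to be made and broken: `Fc1ccccc1[C:8]#[N+:4][O-:5].C[C:1](C)=[CH2:3]>>C[C:1]1(C)[O:5][N:4]=[C:8](c2ccccc2F)[CH2:3]1`. Which bonds are new? Two bonds form, C8-C3 and O5-C1. Does anything break outright? As drawn, nothing does, and each of the other changes is a change of bond order. C8-N4 is a triple bond on the left of the arrow, and it drops to a double bond. C3-C1 is the double bond of the alkene, and it drops to a single bond. O5-N4 is drawn as a single bond on both sides of the arrow.

Now look at the two molecules. The one on the left, `[O-:5][N+:4]#[C:8]c1ccccc1F`, is a nitrile oxide: C8 carries the aryl ring, N4 bears a formal plus charge and O5 a formal minus charge. That aryl ring has a fluorine on the ring carbon next to the one bonded to C8. The other, `[CH2:3]=[C:1](C)C`, is an alkene whose two ends differ: C3 is a methylene end, and C1 carries two methyl groups. Which end goes to which atom? You can read it off the product, `C[C:1]1(C)[CH2:3][C:8](c2ccccc2F)=[N:4][O:5]1`: C3 is bonded to C8, and C1 is bonded to O5. Walk round the ring from C1 through O5, N4, C8 and C3 and you are back at C1, so the product holds a five-membered ring, with a double bond between C8 and N4 and no formal charges left. Where do the substituents end up? The two methyl groups stay on C1, and the aryl ring stays on C8. At the saddle point, the reacting atoms C8, N4, O5, C1 and C3 form a ring of five atoms.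

Each number in a solvent rests on single points at the gas-phase geometries, in electronic energy at B3LYP-D3(BJ)/def2-SVP, and is set against the gas phase; the barrier is counted from the complex of the two partners; up to 0.5 kcal/mol counts as about the same. For this step the calculation gives a barrier of 15.5 kcal/mol in the gas phase. The conductor-like model lowers the barrier by 0.2 kcal/mol in acetonitrile and lowers it by 0.1 kcal/mol in toluene: both count as about the same as in the gas phase. SMD lowers the barrier by 0.4 kcal/mol in acetonitrile and raises it by 0.1 kcal/mol in toluene: both count as about the same as in the gas phase. Which of the two continuum models is used, the conductor-like one or SMD, moves the barrier by no more than 0.5 kcal/mol for either solvent. Charges are IAO charges. The labelled atoms are C8, N4 and O5 of the nitrile oxide and the alkene carbons C3 and C1; at them C8-C3 and O5-C1 form, C8-N4 drops to a double bond and C3-C1 drops to a single bond. Signs aside, the labelled atoms bear about as much charge at the transition state as at the reactant end of the path. In every 100 steps computed alike whose labelled atoms bear about as much charge, signs aside, at the transition state, acetonitrile in the conductor-like model lowers the barrier in 51, raises it in 16 and leaves it about the same in 33: this step belongs to the 33 with about the same barrier; in SMD acetonitrile leaves this step's barrier about the same.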